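Bonds to account for, by label, in `C[Si](C)(C)[C@@:6]1(C)[CH2:4][C:1](=O)[O:2]1>>C[Si](C)(C)[C:6](C)=[O:2].O=[C:1]=[CH2:4]`: C4-C6 and O2-C1 break. As drawn, from left to right, this step is a [2+2] cycloreversion of a beta-lactone to a ketene and a carbonyl compound.

The left side is one molecule, a four-membered cyclic ester. Walking its ring gives O2, C1, C4, C6, with O2 as the ring oxygen, C1 as the carbonyl carbon of the ester and C4 as a methylene. C6 carries a methyl group and a trimethylsilyl group, and it is drawn as a stereocentre with a defined configuration. The two breaking bonds share no atom and lie opposite each other in the ring, which splits it into an O2-C6 piece and a C1-C4 piece.

The right side is two molecules. The first is acetyltrimethylsilane, `C[C:6](=[O:2])[Si](C)(C)C`, a carbonyl compound whose carbonyl group is made of C6 and O2: C6-O2 rises to a double bond. The second is ketene, `[CH2:4]=[C:1]=O`, which holds C1, C4 and the carbonyl oxygen of the lactone: C4-C1 rises to a double bond. No pair of atoms that stands apart on the left ends up bonded on the right. The stereocentre at C6 is gone on the right, where C6 is a carbonyl carbon.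

The geometries, the harmonic frequencies and the energies all come from one level, B3LYP-D3(BJ)/def2-SVP in the gas phase; the two reaction energies told here are taken between the separate, relaxed molecules of the two sides, as the product side's energy less the reactant side's; in this class one molecule becomes two. The electronic reaction energy of this step, 32.7 kcal/mol, becomes 27.3 kcal/mol with zero-point energy: the correction amounts to -5.4 kcal/mol. Every vibration keeps some energy even at absolute zero, its zero-point energy; two molecules made from one have fewer vibrations together than the one had. Over all 8,144 computed steps in which one molecule becomes two, whatever their class, none larger than 24 non-hydrogen atoms, the median of the corrections is -3.8 kcal/mol and four in five fall between -5.0 kcal/mol and -2.4 kcal/mol; for any such step of a class not counted here: take 3.8 kcal/mol off its electronic reaction energy; margin 1.4 kcal/mol. In this one class 167 steps are counted: median correction -5.1 kcal/mol, four fifths of them between -5.8 kcal/mol and -4.6 kcal/mol; this step's own correction lies inside that range. The class's rule gives a further step's reaction energy with zero-point energy as its electronic reaction energy less 5.1 kcal/mol, give or take 0.7 kcal/mol (how far that range reaches from its median); a margin here is on the correction alone, not on the reaction energy's own accuracy. Here the rule by the count of molecules yields 28.9 kcal/mol and the calculation 27.3 kcal/mol: a gap of 1.6 kcal/mol, outside that rule's margin of 1.4 kcal/mol. By the class's median, 32.7 kcal/mol less 5.1 kcal/mol, the estimate for this step is 27.6 kcal/mol: a gap of 0.3 kcal/mol to the computed 27.3 kcal/mol, inside the class's margin of 0.7 kcal/mol; of the two the class's rule lands nearer.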